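How high is the barrier for `CC(=O)c1cc[n:1]cc1.C[C@:2]1(C(F)(F)F)[O:4][O:7]1>>CC(=O)c1cc[n+:1]([O-:4])cc1.C[C:2](C(F)(F)F)=[O:7]`, and what does its transition state look like?

The forecaster pictured a direct handover: the lone pair of N1 should attack O4 along the axis of the peroxide bond. It reasoned that density would flow into the antibonding orbital of that oxygen-oxygen bond.

Before we follow that thought any further, let us read the drawing together. As drawn, from left to right, this step is an oxidation of a pyridine at nitrogen to its N-oxide by a dioxirane. Partner A is `CC(=O)c1cc[n:1]cc1`, which bears N1, and partner B is `C[C:2]1(C(F)(F)F)[O:4][O:7]1`, which bears C2, O4 and O7. Partner A is a six-membered ring that holds N1, with an acetyl group on the ring carbon opposite N1. Partner B is a three-membered ring of C2, O4 and O7, with a methyl group and a trifluoromethyl group on C2. As drawn, N1-O4 forms, O4-O7 breaks and O4-C2 breaks, and O7-C2 rises to a double bond. On the right of the arrow, O4 sits on N1 in `CC(=O)c1cc[n+:1]([O-:4])cc1`, with a formal plus charge on N1 and a formal minus charge on O4. O7 stays on C2 as the carbonyl oxygen of `CC(=O)C(F)(F)F`.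

Now back to the forecaster, who had two questions to weigh. The forecaster reasoned that the trifluoromethyl group on C2 would make the ring oxygen more electrophilic. It expected the same group to weaken the peroxide bond, and it thought the barrier should come down with that. The forecaster reasoned that the acetyl group would draw density out of the ring and away from the lone pair of N1. That should make partner A a weaker nucleophile and should push the barrier up. The forecaster assumed that a start from the preformed complex would leave little translational entropy to pay. The forecaster inferred a figure for the barrier by balancing these effects.

The look of the transition state came next. The forecaster reasoned that turning a peroxide into a carbon-oxygen double bond and a nitrogen-oxygen bond should make the step very exothermic. It concluded that the transition state should be early. The forecaster expected the geometry to stay closer to the reactants than to the products. It pictured N1 still well separated from O4. It expected O4-O7 to have stretched from its normal length by that point.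

Now for the calculation, one question at a time. Where do the atoms stand at the saddle point? This structure has a single imaginary frequency of 378i cm-1. Take the forming bond: the path ends with an N1-O4 distance of 1.27 Å at the product end of the path, and the optimised saddle point has an N1-O4 distance of 1.80 Å at the transition state. The forecast of 2.05 Å for N1-O4 came out 0.25 Å too long.

Turn to the peroxide bond, which begins at an O4-O7 distance of 1.50 Å at the reactant end of the path and stands at an O4-O7 distance of 1.93 Å at the transition state. The forecast of 1.82 Å for O4-O7 came out 0.11 Å too short, which counts as a hit.

The remaining ring bond has an O4-C2 distance of 1.37 Å at the reactant end of the path and then an O4-C2 distance of 1.44 Å at the transition state.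

How far has each bond come? We need a measure for that: the bond orders are of Wiberg's kind, in the IAO basis and the charges are IAO charges, at B3LYP-D3(BJ)/def2-SVP. The saddle point carries a bond order of 0.49 for N1-O4 at the transition state and a bond order of 1.15 for O7-C2. The bond order of O4-C2 at the transition state, 0.84, is larger than that of O4-O7, 0.45. N1-O4 stands at 39% of its change in bond order at the transition state, and O4-O7 stands at 54% of its change in bond order. O4-C2 stands at 12% of its change in bond order. The three forming and breaking bonds have made 35% of their change in bond order on average. On the look of this saddle point, the blind forecast that the transition state would be early holds: this is an early transition state.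

What about the sequence of events? Along the path the bonds change in one stage, and along the path O4-C2 lags behind O4-O7. The motion across the saddle point can be split up as well: N1-O4 makes up 51% of the stretching of the three forming and breaking bonds in the imaginary mode, O4-O7 makes up 39% of the stretching of the three forming and breaking bonds in the imaginary mode and O4-C2 makes up 10% of the stretching of the three forming and breaking bonds in the imaginary mode.

Where does the charge go? Partner A has given up 0.49 e of charge at the transition state, and partner B has taken up 0.49 e of charge at the transition state. Atom by atom, the calculation has a charge of -0.28 e on N1 at the reactant end of the path and then a charge of -0.01 e on N1 at the transition state. The oxygen that stays behind has a charge of -0.23 e on O7 at the reactant end of the path and then a charge of -0.47 e on O7 at the transition state. The transferred oxygen has a charge of -0.21 e on O4 at the reactant end of the path and then a charge of -0.30 e on O4 at the transition state. The ring carbon has a charge of 0.39 e on C2 at the reactant end of the path and then a charge of 0.40 e on C2 at the transition state.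

That leaves the energies you asked about. For these, unless something else is named, barriers are counted from the complex of the two partners and given in free energy (low modes after Grimme, 1 M), in the gas phase, at ωB97X-D/def2-TZVP//B3LYP-D3(BJ)/def2-SVP. The step as a whole comes to a reaction energy of -36.3 kcal/mol between the minima at the two ends of the path, in free energy (low modes after Grimme, 1 M) at ωB97X-D/def2-TZVP//B3LYP-D3(BJ)/def2-SVP in the gas phase. Continuum models of the surroundings are worth a look too. The barrier, counted from the separated molecules, falls by 3.1 kcal/mol on the way from the gas phase into the SMD (solvation model based on density) continuum model of toluene, at B3LYP-D3(BJ)/def2-SVP, in electronic energy. The barrier, counted from the separated molecules, falls by 6.6 kcal/mol on the way from the gas phase into the SMD (solvation model based on density) continuum model of acetonitrile, at B3LYP-D3(BJ)/def2-SVP, in electronic energy.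

Finally, how high is the climb itself? One set of structures, the saddle point and the minima on both sides as optimised at B3LYP-D3(BJ)/def2-SVP, gives a barrier in free energy (low modes after Grimme, 1 M) above the complex of the two partners in the gas phase of 11.1 kcal/mol at B3LYP-D3(BJ)/def2-SVP, 22.7 kcal/mol at M06-2X/def2-TZVP, 14.6 kcal/mol at PBE0-D3(BJ)/def2-SVP, 15.0 kcal/mol at ωB97X-D/6-311+G(d,p) and 18.2 kcal/mol at ωB97X-D/def2-TZVP. The blind forecast of 12.0 kcal/mol for the barrier in free energy (low modes after Grimme, 1 M) above the complex of the two partners at ωB97X-D/def2-TZVP//B3LYP-D3(BJ)/def2-SVP in the gas phase came out 6.2 kcal/mol too low.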